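`[CH:9]#[N+:8][NH-:1].COC(=O)c1ccc([C:6]#[C:2]C)cc1`

Exam question: describe how this step runs from its two partners to the ring, atom by atom, and state where its transition state lies and how high its barrier stands.

Two bonds have to be made, C9-C2 and N1-C6, and no bond is drawn as broken. The reaction as drawn is `[CH:9]#[N+:8][NH-:1].COC(=O)c1ccc([C:6]#[C:2]C)cc1>>COC(=O)c1ccc(-[c:6]2[nH:1][n:8][cH:9][c:2]2C)cc1`. As drawn, from left to right, this step is a 1,3-dipolar cycloaddition of a nitrile imine to an alkyne.

One partner is `[CH:9]#[N+:8][NH-:1]`. Its three heavy atoms form a chain: C9 carries a hydrogen and is joined to N8 by a triple bond, N8 bears the formal positive charge, and N1, joined to N8 by a single bond, carries a hydrogen and the formal negative charge. The other partner is `COC(=O)c1ccc([C:6]#[C:2]C)cc1`. Its C2 and C6 are joined by a triple bond; C2 carries a methyl group, and C6 carries a benzene ring that bears an ester group. The ends of the chain are C9 and N1, and the ends of the triple bond are C2 and C6. C9 joins C2 and N1 joins C6, so a ring closes through N1, N8, C9, C2 and C6. That drawn ring has five atoms. In the drawn product it carries the methyl group on C2 and the benzene ring on C6, with the hydrogens of N1 and C9 still in place. N8-N1, C9-N8 and C2-C6 stand in that ring.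

Now the energies and the bond orders. The setting, unless another is named: electronic energy, B3LYP-D3(BJ)/def2-SVP, the gas phase, with a barrier measured from the complex of the two partners. Here by bond order is meant the Wiberg bond order in the IAO basis, by charge the IAO charge.

Where does the transition state lie? The transition state is reached at 19% of the stretch of the path in which the bonds change. The atoms to look at there are C9 and C2, N1 and C6: at 19% of the stretch of the path in which the bonds change, the electronic energy at B3LYP-D3(BJ)/def2-SVP in the gas phase is 13.7 kcal/mol above the complex of the two partners, with C9-C2 at 2.28 Å (bond order 0.25), N1-C6 at 2.50 Å (0.16). How far have the two forming bonds come at the transition state? The two forming bonds have made 16% of their change in bond order at the transition state, on average: by that measure (under 40% early, over 60% late) it is early; where it lies on the way, in per cent of the stretch, is another measure. How high is the barrier? The calculation gives a barrier of 13.7 kcal/mol at B3LYP-D3(BJ)/def2-SVP in the gas phase, in electronic energy, above the complex of the two partners. Beside it stands a barrier of 14.9 kcal/mol at ωB97M-V/def2-TZVP//B3LYP-D3(BJ)/def2-SVP in the gas phase, in electronic energy, above the complex of the two partners. The path has a single stage.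

Back to C9-C2 and N1-C6: at 100% of the stretch of the path in which the bonds change, the electronic energy at B3LYP-D3(BJ)/def2-SVP in the gas phase is 82.8 kcal/mol below the complex of the two partners, with C9-C2 at 1.44 Å (bond order 1.27), N1-C6 at 1.45 Å (1.16). The point at 100% of that stretch is not the path's end: its energy stands 17.3 kcal/mol above the minimum at the product end of the path. The whole step has a -100.1 kcal/mol reaction energy at B3LYP-D3(BJ)/def2-SVP in the gas phase, in electronic energy, between the minima at the two ends of the path.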